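`C1[CH:1](C1)[c:7]1[c:5](-[c:6]2[cH:9]cnc[c:2]2-[c:10]2coc[cH:11]2)[cH:3]nc(N)n1`

The part that moves is the C6-C5 bond, the single bond joining a pyridine ring to an aminopyrimidine ring. Here is the whole molecule: `C1[CH:1](C1)[c:7]1[c:5](-[c:6]2[cH:9]cnc[c:2]2-[c:10]2coc[cH:11]2)[cH:3]nc(N)n1`

What happens here is a turn about the bond linking two aromatic rings, by way of the flat form. Next to the axis, C7 bears a branched alkyl carbon, C3 bears a hydrogen, C2 bears an aryl ring and C9 bears a hydrogen. Going through the plane brings C2 past C3 and C9 past C7. The source of both geometries and energies is OrbMol v2 (a neural network potential).

The forecaster read this as a biaryl with a large group beside the axis on each ring, the cyclopropyl on C7 and the furan on C2, and only hydrogens at C3 and C9. The forecaster judged that these groups would hold the rings far out of a shared plane at the start, with weak conjugation across the bond letting sterics dominate and a faint attraction between the furan face and the cyclopropyl keeping the angle somewhat under perpendicular. In this passage, the forecaster noted, the large groups lie on opposite sides and never meet each other, which made it the easier of the available routes, though each still had to pass a hydrogen. The forecaster saw relief on offer: the furan could turn edge-on toward the hydrogen on C3, and the cyclopropyl could point H1 inward toward the hydrogen on C9. The forecaster also allowed for the central bond shortening and the outer angles splaying, with a little conjugation regained in the flat form. All this led the forecaster to expect a moderately high barrier, short of locking the axis.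

On to what the calculation found. The angle between the two ring planes goes from about 75° before the turn to 3° at the transition state and to about 75° after the turn. The guess of 74° for the twist at the start was about 1° too narrow. At the saddle point the torsion C2-C6-C5-C7 comes to -177°. At the transition state, where C2 meets C3, C10···H3 is down to 2.19 Å. C2-C10 turns as well on the way. Where C9 passes C7, H9···H1 closes to 1.93 Å at the transition state. At the transition state the angle C6-C5-C7 comes to 127°; it is 123° before the turn and 123° after the turn. The potential was trained to match ωB97M-V with def2-TZVPD.

Now for the energies. Barriers count from the starting form, in gas-phase electronic energy. The turn about C6-C5 carries a 15.1 kcal/mol barrier. The path started from a single starting conformer. For the barrier the forecast was 15.0 kcal/mol, 0.1 kcal/mol too low. End minus start comes to 0.3 kcal/mol, and the two count as level. The passage with C2 facing C7 was not computed.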